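The diene `C=C/C=C/[N+](=O)[O-]` carries a nitro group on one end of its carbon chain, and the aldehyde `O=CC1CC1` carries a cyclopropyl group on its carbonyl carbon. With the reacting atoms labelled, the step as drawn is `O=[N+]([O-])/[CH:5]=[CH:3]/[CH:6]=[CH2:7].C1CC1[CH:2]=[O:1]>>O=[N+]([O-])[C@H:5]1[CH:3]=[CH:6][CH2:7][C@@H:2](C2CC2)[O:1]1`. As drawn, from left to right, this step is a hetero-Diels-Alder reaction of a diene with a heterodienophile.

In the labelled diene, C5 bears the nitro group and one hydrogen, C3 and C6 are the two inner carbons with one hydrogen each, and C7 is the methylene end. In the aldehyde, C2 bears the cyclopropyl group and one hydrogen, and O1 is the carbonyl oxygen, bonded to C2 alone. The product `O=[N+]([O-])[C@H:5]1[CH:3]=[CH:6][CH2:7][C@@H:2](C2CC2)[O:1]1` is a single molecule with a ring of six atoms, five carbons and one oxygen, running O1, C5, C3, C6, C7, C2. Two bonds are new on this side: C7-C2 forms between the methylene end and the carbonyl carbon, and C5-O1 forms between the nitro-bearing carbon and the oxygen. C3-C5 drops to a single bond, C7-C6 drops to a single bond, and C2-O1 drops to a single bond, while C6-C3 rises to a double bond. C5 and C2 are drawn with a defined configuration, each bearing four different groups.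

The geometries come from B3LYP-D3(BJ)/def2-SVP and stay the same at both levels; the comparison is of electronic energies in the gas phase; a reaction energy is the difference between the separate, relaxed molecules of the two sides. For this step the calculation gives a reaction energy of -16.6 kcal/mol at B3LYP/def2-SVP and of -24.6 kcal/mol at B3LYP-D3(BJ)/def2-SVP: the reaction energy shifts by -8.0 kcal/mol. For this class (648 counted steps), shifts run from -8.3 kcal/mol to -5.1 kcal/mol in eight cases of ten, with a median of -6.7 kcal/mol; among those counted, this step lies inside that span. With a further step of this class in hand, take 6.7 kcal/mol off the value at B3LYP/def2-SVP, and the result estimates that step's reaction energy at B3LYP-D3(BJ)/def2-SVP; 1.6 kcal/mol is the margin, as far as that span reaches from the median; the margin is on the shift between the two levels alone, not on how accurate either level is. On this step: -16.6 kcal/mol less 6.7 kcal/mol gives -23.3 kcal/mol; the value computed at B3LYP-D3(BJ)/def2-SVP is -24.6 kcal/mol; the two values lie 1.3 kcal/mol apart, inside the margin.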